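Start with what is drawn, and with nothing else: `[C@@H]1(O)[C@]([C:7]#[CH:4])(O[C@@H](n2c([nH]c(c(CC)c2)=O)=O)C1)CO.COc1ccc(cc1)[N:3]=[N+:2]=[N-:9]>>c1(CC)c(=O)[nH]c(n([C@H]2C[C@H](O)[C@](CO)([c:7]3[n:9][n:2][n:3](-c4ccc(cc4)OC)[cH:4]3)O2)c1)=O`. On the left, C7 and C4 are the two carbons of a triple bond. C4 bears a hydrogen, and C7 is attached to a ring carbon that also carries a hydroxymethyl group and the ring oxygen. In the azide, the chain N3, N2, N9 is attached to a benzene ring through N3, and a methoxy group stands para to it. On the right, C4-N3 forms and C7-N9 forms, and the atoms C7, C4, N3, N2 and N9 make up one new ring. The reaction is a cycloaddition of an azide to a terminal alkyne that gives the 1,4-triazole.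

What has to be known about this step? How high is its barrier, and how long are C4-N3 and C7-N9 at the transition state? Before any calculation there is only a forecast to go on. The forecaster was shown the structures, the changing bonds, the method and what was asked, but no number. The forecaster reasoned that the alkyne would not be strongly activated. It thought the sugar carbon on C7 would withdraw electrons only mildly. It judged that the methoxy group would help little. The main cost should be bending both the azide and the alkyne out of linearity. So the forecaster expected a barrier typical of unactivated azide and alkyne pairs. For the lengths, the forecaster pictured C4 as open and C7 as sitting beside a quaternary centre. It assumed that N3 would be the nitrogen further along in bonding to the alkyne. The forecaster concluded that C4-N3 would be the shorter bond at the saddle point and that C7-N9 would be the longer one.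

Now the numbers, and a sceptic asks where they come from. The origin of the energies and coordinates is the neural network potential OrbMol v2. The potential was trained to match ωB97M-V/def2-TZVPD. A small network trained on related steps at the potential's target DFT level corrected geometries and energies alike. Numbers mean gas-phase electronic energy, measured from the complex of both partners.

How high does the barrier lie, then? The reactants face a 25.2 kcal/mol barrier. The blind guess of 23.0 kcal/mol for the barrier lay 2.2 kcal/mol too low. A single conformer and arrangement of the partners was followed, and a lower one is not ruled out.

What separates the two sides of the reaction? The step as drawn carries a -70.9 kcal/mol reaction energy, from the first minimum to the last.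

How far have the bonds changed at the transition state? Bond orders (Wiberg) and charges come from GFN2-xTB. The new bonds show a C4-N3 bond order of 0.24 at the transition state and a C7-N9 bond order of 0.24. Between the alkyne carbons stands a C4-C7 bond order of 2.60, and the azide chain shows an N3-N2 bond order of 1.46 beside an N2-N9 bond order of 2.07.

That leaves the distances, and a distance needs a yardstick. The product supplies one, with a C4-N3 length of 1.35 Å at the path's product end and C7-N9 measuring 1.36 Å at the product end. At the transition state the computation returns C4-N3 measuring 2.13 Å in the transition state. The guess of 2.10 Å for C4-N3 proved 0.03 Å too short. The partner bond shows C7-N9 measuring 2.19 Å at the transition state. The guess of 2.24 Å for C7-N9 was 0.05 Å too long. A hydrogen bond that is not drawn joins a hydroxyl hydrogen to N9 at the saddle point and at the end.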